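What barrier and what transition state belong to the step `COC(=O)[c:1]1nc[cH:5][n:9][n:3]1.c1ccc([C:6]#[CH:8])nc1>>COC(=O)[c:1]1nc[cH:5][cH:8][c:6]1-c1ccccn1.[N:9]#[N:3]`? On seeing the structures the forecaster thought that the ring would act as an electron-poor diene across C1 and C5, with the alkyne as the two-carbon component. The transition state that governs the barrier was expected to be the one in which C1-C6 and C5-C8 form. The forecaster expected the two carbon-nitrogen bonds to be essentially intact at that point and to lengthen slightly, so C1-N3 should stay close to its value in the ring. The forecaster reasoned that C1-C6 between the two substituted carbons would be the longer and less developed of the forming bonds. C5-C8 between the two hydrogen-bearing carbons should be the shorter one. The forecaster reasoned that the ester group would lower the empty orbital of the ring and favour the reaction. It reasoned that the pyridyl group on C6 would make the alkyne a weak nucleophile and that a terminal alkyne would react sluggishly. The forecaster inferred a figure for the barrier from these effects. The forecaster judged that this geometry would lie roughly midway along the bond-forming coordinate, and it concluded that the transition state would be central.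

As drawn, from left to right, this step is a Diels-Alder reaction of a triazine or pyridazine with an alkyne in which dinitrogen leaves in the same kinetic step. From the saddle point the path followed at this level leads down to the aromatic ring and N2 and passes the bicyclic adduct's geometry without stopping at a minimum. Of the two molecules, partner A is `COC(=O)[c:1]1nc[cH:5][n:9][n:3]1`, which bears C1, N3, C5 and N9, and partner B is `[CH:8]#[C:6]c1ccccn1`, which bears C6 and C8. In the drawing, C1 carries the ester group and is bonded to N3, while C5 carries a hydrogen and is bonded to N9. N3 and N9 are neighbours in the six-membered ring. C6 carries the pyridyl group and C8 carries the terminal hydrogen. Two bonds form, C1-C6 and C5-C8, and two break, C1-N3 and N9-C5, so N3 and N9 leave as dinitrogen.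

The level is M06-2X/def2-TZVP//B3LYP-D3(BJ)/def2-SVP in the gas phase and the energies are given in electronic energy, unless something else is named; a barrier is counted from the complex of the two partners. The frontier orbitals come in here, with the HOMO of partner B at -6.9 eV at B3LYP-D3(BJ)/def2-SVP and the LUMO of partner A at -2.5 eV at B3LYP-D3(BJ)/def2-SVP. The gap from the HOMO of partner A to the LUMO of partner B at B3LYP-D3(BJ)/def2-SVP, 5.3 eV, is larger than the gap from the HOMO of partner B to the LUMO of partner A at B3LYP-D3(BJ)/def2-SVP, 4.4 eV.

The geometry of the saddle point is the next question. The optimised structure has C1-C6 measuring 2.52 Å at the transition state. The forecast of 2.30 Å for C1-C6 came out 0.22 Å too short. The second forming bond comes next, and C5-C8 at the transition state, 1.96 Å, is shorter than C1-C6, 2.52 Å. In the ring, the path starts from C1-N3 measuring 1.34 Å at the reactant end of the path and reaches C1-N3 measuring 1.37 Å at the transition state. The forecast of 1.38 Å for C1-N3 came out 0.01 Å too long, which counts as a hit. The other breaking bond goes from N9-C5 measuring 1.33 Å at the reactant end of the path to N9-C5 measuring 1.39 Å at the transition state. C1-N3 at the transition state, 1.37 Å, and N9-C5, 1.39 Å, are about the same.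

Bond orders are Wiberg bond orders in the IAO basis and charges are IAO charges, at B3LYP-D3(BJ)/def2-SVP. The forming bonds appear in the calculation with a C1-C6 bond order of 0.20 at the transition state and a C5-C8 bond order of 0.46. The breaking bonds stand at a C1-N3 bond order of 1.25 and an N9-C5 bond order of 1.20. The nitrogen pair shows an N3-N9 bond order of 1.61, and the alkyne carbons show a C6-C8 bond order of 2.40. For the charges on those carbons, the computed values are C6 with a charge of -0.01 e at the reactant end of the path against C6 with a charge of 0.03 e at the transition state. The neighbouring alkyne carbon has C8 with a charge of -0.21 e at the reactant end of the path against C8 with a charge of -0.18 e at the transition state.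

How far has each bond come? C1-C6 has made 15% of its change in bond order, and C5-C8 has made 32% of its change in bond order. C1-N3 has made 13% of its change in bond order, and N9-C5 has made 19% of its change in bond order. The four forming and breaking bonds have made 20% of their change in bond order on average. The blind forecast that the transition state would be central does not hold: the transition state is early.

What does the course of the path look like? The path runs in two stages through a single transition state, with no minimum between them. Along the path C1-C6 lags behind C5-C8, and along the path N9-C5 and C1-N3 change together. The saddle point has a single imaginary frequency of 493i cm-1. Of the stretching of the four forming and breaking bonds in the imaginary mode, C5-C8 makes up 80%; of the stretching of the four forming and breaking bonds in the imaginary mode, C1-C6 makes up 16%.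

The energies close the answer. The step as a whole has a reaction energy of -99.0 kcal/mol in electronic energy between the minima at the two ends of the path at M06-2X/def2-TZVP//B3LYP-D3(BJ)/def2-SVP in the gas phase. The remaining question is how high the barrier stands. On the geometries optimised at B3LYP-D3(BJ)/def2-SVP, the saddle point's and those of the minima on both sides, the barrier in electronic energy above the complex of the two partners in the gas phase comes to 23.5 kcal/mol at B3LYP-D3(BJ)/def2-SVP, 25.1 kcal/mol at B3LYP/6-31G(d), 22.3 kcal/mol at B3LYP-D3(BJ)/6-31G(d), 21.1 kcal/mol at PBE0-D3(BJ)/def2-TZVP and 27.4 kcal/mol at M06-2X/def2-TZVP. The blind forecast of 25.0 kcal/mol for the barrier in electronic energy above the complex of the two partners at M06-2X/def2-TZVP//B3LYP-D3(BJ)/def2-SVP in the gas phase came out 2.4 kcal/mol too low.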